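`[NH:6]([c:2]1n[nH]c([n:1]1)-c1cn(c2c(ccc(C)n2)c1=O)CC)[C:8](=[O:7])[CH2:5][Cl:4]`

I start with what flanks the bond. C8 carries O7 and the chloromethyl group, C5 bonded to Cl4. N6 carries H6 and C2, a carbon of the triazole ring. That triazole hangs on a bicyclic ring system with an ethyl group on its nitrogen. Here is the whole molecule: `[NH:6]([c:2]1n[nH]c([n:1]1)-c1cn(c2c(ccc(C)n2)c1=O)CC)[C:8](=[O:7])[CH2:5][Cl:4]`. The moving part is C8-N6. What happens here is a turn about the carbon-nitrogen bond of an N-aryl amide. I want a figure for the turn, and a geometry. Behind energies and structures stands OrbMol v2, which is a neural network potential. A forecaster went ahead of the calculation: it saw a note on the starting form, the drawing and the kind of step, and no number.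

The forecaster reasoned that H6 sat beside O7 in the start, which put C2 opposite the carbonyl oxygen and next to the chloromethyl group, the less favoured form of a secondary amide. It judged that the start lay above the end, so the barrier from this minimum had to be smaller than the textbook amide value. It weighed the electron-poor ring, which competed for the nitrogen lone pair and weakened the bond, against the chloromethyl group, which made C8 more electrophilic and pulled the other way. It thought crowding between the ring and the chloromethyl group destabilised the start, though a ring nitrogen might gain a weak contact with the methylene hydrogens. It gave the end a contact between H6 and Cl4, offset by some repulsion between O7 and the ring nitrogens. At the saddle point it pictured the N6 lone pair lying roughly in the amide plane, conjugation with C8 lost, N6 going pyramidal and the axis stretching toward a single bond.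

Now the numbers. I begin with the energy. Numbers mean gas-phase electronic energy, measured from the starting minimum, if nothing else is said. The climb carries a barrier of 14.8 kcal/mol in electronic energy and a barrier of 14.4 kcal/mol in free energy (298 K, one atmosphere, Grimme's treatment of low modes). One initial conformer lies behind the barrier. I set the forecast beside that. On the barrier in electronic energy the forecaster named 14.5 kcal/mol, which is 0.3 kcal/mol too low. Next I compare the two ends. The end lies at 0.7 kcal/mol in electronic energy against the start, which counts as level. In free energy at 298 K the end lies at 0.2 kcal/mol against the start.

Then I walk through the turn itself. The side of O7 is held by H6 before the turn and by C2 after the turn. I follow H6 first, then C2. The torsion angle O7-C8-N6-H6 reads 68° at the transition state, against about 10° before the turn and about 175° after the turn. The torsion angle O7-C8-N6-C2 reads -61° at the transition state, against about 180° before the turn and about 0° after the turn. At the transition state both groups on N6 lean toward O7, one on each face of the carbonyl plane. Next, the bond I started from. Before the turn C8-N6 is 1.37 Å, at the transition state 1.44 Å, after the turn 1.36 Å. For the axis at the transition state the guess, 1.44 Å, equals what was computed. My eye goes to the nitrogen. At the transition state the sum of the three bond angles at N6 comes to about 340°; it is 360° before the turn and 359° after the turn.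

The neighbours join in. I check the ring side. A turn about C2-N6 comes with the motion: the departure from flat about C2-N6 runs from about 25° through about 40° in the transition state to about 25°. Then the chloromethyl side. C8-C5 turns as well on the way: at the transition state the torsion N6-C8-C5-Cl4 comes to 62°; it is about 70° before the turn and about 5° after the turn. C8-C5 stands at 1.51 Å in the transition state, against 1.51 Å before the turn and 1.53 Å after the turn. A word on where the energies come from. OrbMol v2 was fitted to ωB97M-V in def2-TZVPD. I end with a limit on all this. Just one of the two paths over the top was computed.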